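The azide `COC(=O)C[N:1]=[N+:7]=[N-:5]` bears a methylene group on N1, and the ester group stands on that methylene. The alkyne `[CH:2]#[C:4]CC(F)(F)F` has a hydrogen on its end carbon, C2, while its inner carbon, C4, bears a methylene group that carries the trifluoromethyl group. The step as drawn is `COC(=O)C[N:1]=[N+:7]=[N-:5].FC(F)(F)C[C:4]#[CH:2]>>COC(=O)C[n:1]1[n:7][n:5][cH:2][c:4]1CC(F)(F)F`. As drawn, from left to right, this step is a 1,3-dipolar cycloaddition of an azide to an alkyne. Two bonds form, N1-C4 and N5-C2, and N7 stands between N1 and N5 in the five-membered ring of the product. C4-C2, a triple bond as drawn in the alkyne, becomes a ring bond. The two methylene groups therefore sit on neighbouring ring atoms, N1 and C4, while the hydrogen stays on C2.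

At the saddle point the reacting atoms form a ring of five atoms. This saddle point and the minima on both sides were optimised at B3LYP-D3(BJ)/def2-SVP, and each further level here is a single point on those same structures. How high is the barrier of this step, what does the reaction energy come to, and how far do these numbers differ from level to level?

Energies are given in electronic energy at B3LYP-D3(BJ)/def2-SVP in the gas phase, unless something else is named, and a barrier is counted from the separated molecules. For the saddle point, the calculation arrives at an 11.9 kcal/mol barrier at B3LYP-D3(BJ)/def2-SVP in the gas phase, in electronic energy, above the separated molecules. For the whole step it has a -78.1 kcal/mol reaction energy at B3LYP-D3(BJ)/def2-SVP in the gas phase, in electronic energy, between the separate, relaxed molecules of the two sides.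

What do single points with B3LYP/6-31G(d) give on these structures? The saddle point now stands at an 18.0 kcal/mol barrier at B3LYP/6-31G(d)//B3LYP-D3(BJ)/def2-SVP in the gas phase, in electronic energy, above the separated molecules. The whole step comes to a -72.4 kcal/mol reaction energy at B3LYP/6-31G(d)//B3LYP-D3(BJ)/def2-SVP in the gas phase, in electronic energy, between the separate, relaxed molecules of the two sides. In direct terms, set against B3LYP-D3(BJ)/def2-SVP, B3LYP/6-31G(d)//B3LYP-D3(BJ)/def2-SVP raises the barrier, counted from the separated molecules, by 6.1 kcal/mol, both in electronic energy in the gas phase.

And what of M06-2X/6-31G(d), the third level, again on the same structures? Its single points place the saddle point at a 16.6 kcal/mol barrier at M06-2X/6-31G(d)//B3LYP-D3(BJ)/def2-SVP in the gas phase, in electronic energy, above the separated molecules. For the whole step they yield a -81.9 kcal/mol reaction energy at M06-2X/6-31G(d)//B3LYP-D3(BJ)/def2-SVP in the gas phase, in electronic energy, between the separate, relaxed molecules of the two sides. Once more in direct terms, set against B3LYP-D3(BJ)/def2-SVP, M06-2X/6-31G(d)//B3LYP-D3(BJ)/def2-SVP raises the barrier, counted from the separated molecules, by 4.7 kcal/mol, both in electronic energy in the gas phase. Outside that comparison, ωB97M-V/def2-TZVP, which benchmarks usually find more accurate, gives this step a barrier of 19.3 kcal/mol and a reaction energy of -76.5 kcal/mol on the same geometries.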